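`N#C[C:2]#[N+:6][O-:1].CC(=O)O[CH:4]=[C:5](C)C`

Student: In this cycloaddition, how do I follow the two new bonds along the path, and where does the top of the climb lie?

Tutor: Start with the ring of atoms in which the bonds change. There are five of them: O1, N6 and C2 from `N#C[C:2]#[N+:6][O-:1]`, and C4 and C5 from `CC(=O)O[CH:4]=[C:5](C)C`. In the nitrile oxide, O1 bears the formal negative charge, N6 the formal positive charge, and C2 also holds the cyano group. In the alkene partner, C4 holds one hydrogen and the acetoxy group, and C5 holds two methyl groups.

Now read the product, `CC(=O)O[C@H:4]1[O:1][N:6]=[C:2](C#N)[C:5]1(C)C`. C2-C5 is a new bond, and O1-C4 is a new bond. These two close the ring. As drawn, the triple bond C2-N6 becomes a double bond, and C5-C4 drops to a single bond. The cyano group stays on C2, the two methyl groups stay on C5, and the acetoxy group stays on C4, which is now a stereocentre next to the ring oxygen.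

That leaves open what the drawings cannot tell. How long are the two forming bonds at the points of the path where the energy is worth reading? Where on the path does the transition state lie? How high is it? Do the two new bonds change together or one after the other?

Two conventions are needed for the walk. On the energies: energies are given in electronic energy at B3LYP-D3(BJ)/def2-SVP in the gas phase, unless something else is named, and a barrier is counted from the complex of the two partners. On the bonding: by bond order is meant the Wiberg bond order in the IAO basis, by charge the IAO charge.

We go from the reactant end. Look at the two gaps that have to close, the one between the carbon atoms and the one between oxygen and carbon, and read each length beside its bond order. In the computed path, at 3% of the stretch of the path in which the bonds change the electronic energy at B3LYP-D3(BJ)/def2-SVP in the gas phase is 12.9 kcal/mol above the complex of the two partners, with C2-C5 at 2.54 Å (bond order 0.06), O1-C4 at 2.62 Å (0.05).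

Keep your eye on the same two gaps and move on toward the top of the profile. There, at 25% of that stretch the energy is 17.2 kcal/mol, with C2-C5 at 2.23 Å (bond order 0.28), O1-C4 at 2.43 Å (0.18).

Where is the saddle point itself? According to the calculation, the transition state lies at 24% of the stretch of the path in which the bonds change.

How high is it? The path's own level yields a 17.3 kcal/mol barrier in electronic energy above the complex of the two partners at B3LYP-D3(BJ)/def2-SVP in the gas phase. A single-point energy on the same geometries comes out as a 19.1 kcal/mol barrier in electronic energy above the complex of the two partners at ωB97M-V/def2-TZVP//B3LYP-D3(BJ)/def2-SVP in the gas phase.

The last question is the sequence of the two ring-closing bonds, followed over the whole stretch and not at one point alone. C2-C5 reaches half of its change at 38% of the stretch of the path in which the bonds change. O1-C4 reaches half of its change at 57% of that stretch. As for the sequence, along the path C2-C5 changes before O1-C4.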